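Here is your molecule: `N(=C1/Sc2cc(ccc2C2N1CC1(CN=2)C[CH2:7][N:5]([CH2:1]C1)[C:6]([NH2:2])=[O:4])Br)/[H]`. Start at the bromine on the benzene ring and walk through the fused ring holding the sulfur, then across the neighbouring ring with its two nitrogens to the spiro carbon. That carbon also belongs to a piperidine ring, which leads you through C1 and C7 to N5. On N5 sits the carbonyl carbon C6, which carries O4 and the amino nitrogen N2. What moves here? The step is a rotation around the bond from carbon to nitrogen in a urea. The axis you follow is C6-N5. The energies and coordinates were taken from OrbMol v2 (a neural network potential).

The forecaster, given only the drawing and the motion, first pictured N5 as nearly flat, its lone pair feeding the carbonyl while N2 competed for the same carbon, which made this partial double bond weaker than in a simple amide. It judged C7 and C1 almost equivalent, with the spiro centre far away at the opposite end of the ring, and took start and end to be nearly equal in energy, with the fused heterocycle playing almost no part. It reasoned that the gas phase offered no polar stabilisation of the charge-separated ground state, which kept the barrier modest. At the saddle point it pictured the ring plane turned roughly perpendicular to the urea plane, with N5 pyramidalised, its lone pair out of conjugation, and the carbonyl relying wholly on N2, whose own bond shortened and partly compensated. Dialkyl substitution, it supposed, added some donation and slight strain to the ground state, which put the barrier a little above that of parent urea. For the axis it pictured a stretch to almost a single bond between an amine nitrogen and a carbonyl carbon.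

What does the calculation give you? Counting starts at the starting minimum, with gas-phase electronic energy. It returns a 10.5 kcal/mol barrier. The barrier belongs to a single initial conformer. The guess of 10.5 kcal/mol for the barrier met the computed value. Which groups trade places? In the first minimum C7 stands on the side of O4, and in the second minimum C1 does. The drawing makes C7 and C1 equivalent: the two ends differ only in how the rest is folded. End minus start is 0.5 kcal/mol, too little to call one the lower. What does the axis do? C6-N5 is 1.36 Å in the first minimum, 1.44 Å in the transition structure and 1.37 Å in the second minimum. For the axis at the saddle point the forecast came to 1.45 Å, 0.01 Å too long. How do you follow the turn itself? The torsion angle O4-C6-N5-C1 reads 62° in the transition structure, against about 175° in the first minimum and about -10° in the second minimum. At the transition state the dihedral angle O4-C6-N5-C7 comes to -63°; it is about -5° in the first minimum and about -170° in the second minimum. At the saddle point both groups on N5 lean toward O4, one on each face of the carbonyl plane. What happens at N5? In the first minimum the angle sum at N5 is 360°, at the transition state about 335°, in the second minimum 357°. Just one of the two paths over the top was followed. And the other nitrogen? The group joined through C6-N2 turns as well. The twist about C6-N2 (zero when flat) goes from about 35° in the first minimum to about 0° in the transition state and to about 25° in the second minimum. C6-N2 moves from 1.39 Å through 1.35 Å at the saddle to 1.38 Å. The potential approximates ωB97M-V in def2-TZVPD.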